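`C[S@@:1](=[O:7])[CH2:9][CH2:6]C=O>>C[S:1][OH:7].O=C[CH:6]=[CH2:9]`

`C[Si](C)(C)O[CH2:6][CH2:9][S@@:1](C)=[O:7]>>C[S:1][OH:7].C[Si](C)(C)O[CH:6]=[CH2:9]`

One class holds both reactions shown: taken from left to right as drawn, either one is a sulfoxide syn elimination.

One group separates the two reactions: a formyl group in the formyl member, a trimethylsiloxy group in the trimethylsiloxy member. On the left-hand side each member has a single molecule, a chain from the sulfoxide sulfur S1, which bears O7 and a methyl group, through the methylene carbon C9 to C6, which bears H6 and the changed group. On the right-hand side each member has two molecules. One is the same in both members: a small molecule in which the former H6 sits on O7 and O7 on S1, with the methyl group on S1. The other is an alkene made of C9 and C6, and it differs between the members by the changed group alone. Between the two sides, H6-O7 forms, H6-C6 breaks and C9-S1 breaks, C6-C9 rises to a double bond, and S1-O7 drops to a single bond. The changed group sits on C6 on both sides, directly on an atom whose bonds change: on a carbon with H6 and C9 at the left, on an alkene carbon at the right. In the formyl member it is joined to C6 through its carbon, in the trimethylsiloxy member through its oxygen.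

The structures of reactants and products were optimised once, at B3LYP-D3(BJ)/def2-SVP, and their harmonic frequencies come from that level too; both reaction energies are defined alike: the difference between the separate, relaxed molecules of the two sides, with the left-hand side subtracted; neither the level nor the medium changes: each number is a reaction energy at B3LYP-D3(BJ)/def2-SVP in the gas phase; two reaction energies within 1.0 kcal/mol of each other are too close to call; otherwise the more negative one is named as the lower; free energy is meant at 298.15 K, with each molecule as an ideal gas at 1 atm; one molecule ends as two in both reactions: translation and rotation are gained at the cost of vibration, a gain of entropy that the free energy counts and the electronic energy does not.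

The formyl member's reaction energy in electronic energy amounts to 11.4 kcal/mol, the trimethylsiloxy member's to 11.7 kcal/mol: too close to call, the difference being 0.3 kcal/mol.

In free energy the formyl member shows a reaction energy of -3.1 kcal/mol, the trimethylsiloxy member one of -5.7 kcal/mol; the two differ by 2.6 kcal/mol, with the trimethylsiloxy member the lower.

The trimethylsiloxy member's reaction energy less the formyl member's equals the energy of an exchange on paper, in which the trimethylsiloxy member's reaction runs forwards and the formyl member's backwards.

The shifts from electronic energy to free energy are -14.5 kcal/mol (the formyl member) and -17.4 kcal/mol (the trimethylsiloxy member); that takes the difference from +0.3 kcal/mol to -2.6 kcal/mol: a change of 2.9 kcal/mol.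

For this class the count runs over 74 pairs, which draw on 69 reactions: the median shift of a reaction energy is 15.5 kcal/mol in size, the median change of a difference 0.8 kcal/mol; eight in ten differences change by 1.5 kcal/mol or less; of 47 pairs with a lower member in electronic energy, that member is still the lower in free energy in 40, the other one in none, and the call is too close in 7; this pair is one of the pairs counted for the class.

For a pair of the class that was not counted, no correction is applied: the difference in electronic energy is taken over in free energy, and eight times out of ten that misses by 1.5 kcal/mol or less; the ranking is kept in 40 of 47 ranked pairs; single reaction energies are shifted at least twice as much, 15.5 kcal/mol against 0.8 kcal/mol in the median; the 1.5 kcal/mol reflects how the differences scatter, not how accurate the harmonic treatment is.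

For this pair the rule is off by 2.9 kcal/mol, a miss outside the 1.5 kcal/mol that covers eight pairs in ten; no ranking can be given in electronic energy; in free energy the trimethylsiloxy member is the lower.

How often such an estimate holds was counted on some computed cases of the class; for further cases it may hold less often.

The electronic reaction energies are better taken from ωB97M-V/def2-TZVP, which on the same geometries gives +17.4 kcal/mol for the formyl member and +16.9 kcal/mol for the trimethylsiloxy member. In free energy that makes +2.9 kcal/mol for the formyl member, which is uphill, not downhill.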